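Let us put the two reactants on the board, `C#CC[CH2:3][NH:2][CH:1]=O` and `O=[CH:1][NH:2][CH3:3]`. In both, C1 carries the oxygen and is bonded to N2, N2 is bonded to C3, and C3 carries H3. The one change is the group on C3: propargyl in one member, hydrogen in the other.

The step is the same in both members. C1-H3 forms, C3-H3 breaks, C1-N2 breaks, and N2-C3 rises to a double bond, while the reacting atoms form a ring of four atoms. The varied group therefore sits directly on a reacting atom, one that loses its bond to H3.

What does the propargyl group on C3 do to the barrier? How far has each bond come at the transition state, what charge sits on C3, and where does each step end?

We need the convention for the energies: unless something else is named, an energy here is an electronic energy at ωB97M-V/def2-TZVP on geometries from B3LYP-D3(BJ)/def2-SVP in the gas phase, and a barrier is counted from the minimum at the reactant end of the path. In the calculation, from the hydrogen member to the propargyl member the barrier in electronic energy above the minimum at the reactant end of the path at ωB97M-V/def2-TZVP//B3LYP-D3(BJ)/def2-SVP in the gas phase goes down by 3.0 kcal/mol, from 92.9 kcal/mol to 89.9 kcal/mol.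

Now we look at each transition state, and by bond order is meant the Wiberg bond order in the IAO basis, by charge the IAO charge, at B3LYP-D3(BJ)/def2-SVP. The group stands on C3. We begin with C3-H3 and set it beside the other breaking bond, C1-N2. For the propargyl group, at the transition state of the propargyl member, C3-H3 is further along than C1-N2. We ask the same of the hydrogen partner, and at the transition state of the hydrogen member, C3-H3 is further along than N2-C1.

Where on the path do the two saddle points sit? The optimised structures place them like this: the transition state is late in both members. Looking across the reacting atoms, the two members are about the same in the mean share of their change in bond order that the three forming and breaking bonds have made, the charge on H3, the charge on N2, the charge on C1 and the synchronicity, all at the transition state.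

That brings us back to C3, the atom that carries the group. At this atom, the charge on C3 at the transition state of the hydrogen member, -0.07 e, is more negative than that at the transition state of the propargyl member, 0.08 e.

Where does each step end? Both give `C=O`, beside `[H]/N=C\CC#C` in the propargyl member and `C=N` in the hydrogen member. For these two ends of the path, the reaction energy in electronic energy between the minima at the two ends of the path at ωB97M-V/def2-TZVP//B3LYP-D3(BJ)/def2-SVP in the gas phase for the propargyl member, 37.6 kcal/mol, is lower than that for the hydrogen member, 40.7 kcal/mol.

Last, we return to the barriers on the level used for the geometries. The propargyl member has a barrier of 88.7 kcal/mol in electronic energy above the minimum at the reactant end of the path at B3LYP-D3(BJ)/def2-SVP in the gas phase for the propargyl member. The hydrogen member has a barrier of 92.4 kcal/mol in electronic energy above the minimum at the reactant end of the path at B3LYP-D3(BJ)/def2-SVP in the gas phase for the hydrogen member.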